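`Clc1ccccc1/[CH:5]=[CH:4]/[CH2:9][O:3][CH:6]=[CH2:8]`

Two bonds carry this step: C8-C5 forms and O3-C9 breaks. The reactant `Clc1ccccc1/[CH:5]=[CH:4]/[CH2:9][O:3][CH:6]=[CH2:8]` is an open chain in which O3 links the methylene C9 to the vinyl carbon C6, and C9 is joined through C4 to C5, the carbon that bears the chlorophenyl ring.

What happens to the four bonds in between? C6-O3 rises to a double bond and C9-C4 rises to a double bond. C8-C6 drops to a single bond and C4-C5 drops to a single bond. The result is the aldehyde `Clc1ccccc1[C@H:5]([CH2:8][CH:6]=[O:3])[CH:4]=[CH2:9]`, with a vinyl group on C5 and a new stereocentre at that carbon.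

What shape do the reacting atoms take at the saddle point? C5, C4, C9, O3, C6 and C8 make a ring of six atoms there, and the calculation finds it as a boat. The saddle point and the minima on both sides were optimised at B3LYP-D3(BJ)/def2-SVP in the gas phase.

How high is the climb to that ring? A convention comes before any energy: barriers are counted from the reactant at its lowest located minimum; unless something else is named they are given in electronic energy, in the gas phase, at B3LYP-D3(BJ)/def2-SVP. For the geometry's own level the calculation finds a 30.1 kcal/mol barrier in electronic energy above the reactant at its lowest located minimum at B3LYP-D3(BJ)/def2-SVP in the gas phase.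

What does the same hybrid give when its dispersion term is left away? On the same geometries the outcome is a 34.6 kcal/mol barrier in electronic energy above the reactant at its lowest located minimum at B3LYP/def2-SVP//B3LYP-D3(BJ)/def2-SVP in the gas phase. With the other basis set the result is a 28.8 kcal/mol barrier in electronic energy above the reactant at its lowest located minimum at B3LYP-D3(BJ)/6-31G(d)//B3LYP-D3(BJ)/def2-SVP in the gas phase.

What do the remaining three levels say of the same saddle point? One of them yields a 39.3 kcal/mol barrier in electronic energy above the reactant at its lowest located minimum at M06-2X/6-31G(d)//B3LYP-D3(BJ)/def2-SVP in the gas phase. Next stands a 34.3 kcal/mol barrier in electronic energy above the reactant at its lowest located minimum at PBE0-D3(BJ)/def2-SVP//B3LYP-D3(BJ)/def2-SVP in the gas phase. The list closes with a 38.6 kcal/mol barrier in electronic energy above the reactant at its lowest located minimum at ωB97X-D/def2-SVP//B3LYP-D3(BJ)/def2-SVP in the gas phase.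

Where does the aldehyde lie against the ether? At the geometry's own level the computed value is a reaction energy of -12.6 kcal/mol in electronic energy between the separate, relaxed molecules of the two sides at B3LYP-D3(BJ)/def2-SVP in the gas phase. The other levels, on those geometries, begin with a reaction energy of -8.9 kcal/mol in electronic energy between the separate, relaxed molecules of the two sides at B3LYP/def2-SVP//B3LYP-D3(BJ)/def2-SVP in the gas phase and a reaction energy of -13.5 kcal/mol in electronic energy between the separate, relaxed molecules of the two sides at B3LYP-D3(BJ)/6-31G(d)//B3LYP-D3(BJ)/def2-SVP in the gas phase. Then come a reaction energy of -13.0 kcal/mol in electronic energy between the separate, relaxed molecules of the two sides at M06-2X/6-31G(d)//B3LYP-D3(BJ)/def2-SVP in the gas phase and a reaction energy of -13.6 kcal/mol in electronic energy between the separate, relaxed molecules of the two sides at PBE0-D3(BJ)/def2-SVP//B3LYP-D3(BJ)/def2-SVP in the gas phase. The sixth entry is a reaction energy of -15.1 kcal/mol in electronic energy between the separate, relaxed molecules of the two sides at ωB97X-D/def2-SVP//B3LYP-D3(BJ)/def2-SVP in the gas phase.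

How large is each shift of the barrier against the geometry's own level? As for the dispersion term, at B3LYP-D3(BJ)/def2-SVP, in electronic energy, the D3(BJ) dispersion term lowers the barrier, counted from the reactant at its lowest located minimum, by 4.5 kcal/mol. As for the basis set, set against B3LYP-D3(BJ)/def2-SVP, B3LYP-D3(BJ)/6-31G(d)//B3LYP-D3(BJ)/def2-SVP lowers the barrier, counted from the reactant at its lowest located minimum, by 1.3 kcal/mol, both in electronic energy in the gas phase. Set against B3LYP-D3(BJ)/def2-SVP, M06-2X/6-31G(d)//B3LYP-D3(BJ)/def2-SVP raises the barrier, counted from the reactant at its lowest located minimum, by 9.2 kcal/mol, both in electronic energy in the gas phase. Set against B3LYP-D3(BJ)/def2-SVP, PBE0-D3(BJ)/def2-SVP//B3LYP-D3(BJ)/def2-SVP raises the barrier, counted from the reactant at its lowest located minimum, by 4.2 kcal/mol, both in electronic energy in the gas phase. Set against B3LYP-D3(BJ)/def2-SVP, ωB97X-D/def2-SVP//B3LYP-D3(BJ)/def2-SVP raises the barrier, counted from the reactant at its lowest located minimum, by 8.5 kcal/mol, both in electronic energy in the gas phase.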